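Look at what sits on the reacting atoms, and take the propyl member as your drawing: `CCC[C:2]#[N+:6][S-:5].C[CH:4]=[CH2:9]>>CCC[C:2]1=[N:6][S:5][CH2:9][C@@H:4]1C`. What sits on C2? A propyl chain. C2 is triply bonded to N6, which carries the plus charge, and N6 is bonded to S5, which carries the minus charge. And on the other partner? In `[CH2:9]=[CH:4]C`, C4 bears a methyl group and C9 is a methylene end.

Two bonds form in every member, C2-C4 and S5-C9. C4-C9 drops to a single bond, and C2-N6 drops from a triple to a double bond. The product `CCCC1=NSC[C@@H]1C` carries a five-membered ring.

What changes from member to member? Only the group on C2. In `[S-:5][N+:6]#[C:2]c1ccccc1` a phenyl ring stands there, in `[S-:5][N+:6]#[C:2]c1ccc(Cl)cc1` a ring with chlorine opposite the ring carbon that bears C2, and in `Fc1ccccc1[C:2]#[N+:6][S-:5]` a ring with fluorine on the carbon next to that one. That gives you two groups: the propyl member, with a chain on C2, and three members with a benzene ring bonded directly to C2. Propene stays the same throughout.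

What would you guess from these drawings alone? The forecaster reasoned that a ring on C2 would conjugate with the linear dipole and would have to give up part of that stabilization as the dipole bends at the transition state. The forecaster expected that the propyl member would have the lowest barrier, with no such conjugation to give up. Among the rings, withdrawal of electrons should lower the barrier relative to plain phenyl. The forecaster judged that the ortho fluorine would withdraw from close range and, mistakenly, that it would twist the ring slightly, reducing conjugation further; in fact the ring cannot twist out of conjugation with the linear dipole. The chlorine should withdraw too, but from its remote para position it should give some back. That would leave the 2-fluorophenyl member below the 4-chlorophenyl member, with the phenyl member highest of all.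

Time for the energies: energies are given in electronic energy at ωB97M-V/def2-TZVP//B3LYP-D3(BJ)/def2-SVP in the gas phase and a barrier is counted from the separated molecules, unless something else is named. The blind forecast that the barriers would rise in the order the propyl member, the 2-fluorophenyl member, the 4-chlorophenyl member and the phenyl member stays open: the calculation does not settle it: in rising order of the barrier in electronic energy above the separated molecules at ωB97M-V/def2-TZVP//B3LYP-D3(BJ)/def2-SVP in the gas phase: the 4-chlorophenyl member, 10.4 kcal/mol, and the 2-fluorophenyl member, 10.5 kcal/mol, and the phenyl member, 10.7 kcal/mol, and the propyl member, 10.7 kcal/mol, about the same. The whole series covers a range of 0.3 kcal/mol between the lowest and the highest value of the barrier in electronic energy above the separated molecules at ωB97M-V/def2-TZVP//B3LYP-D3(BJ)/def2-SVP in the gas phase in the series.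

Next, the reaction energies. The calculation lines the members up in rising order of the reaction energy in electronic energy between the separate, relaxed molecules of the two sides at ωB97M-V/def2-TZVP//B3LYP-D3(BJ)/def2-SVP in the gas phase: the 4-chlorophenyl member, -52.5 kcal/mol, and the 2-fluorophenyl member, -52.3 kcal/mol, and the phenyl member, -51.5 kcal/mol, about the same; the propyl member, -49.8 kcal/mol.

Bond orders come after that, with their convention: the bond orders are of Wiberg's kind, in the IAO basis and the charges are IAO charges, at B3LYP-D3(BJ)/def2-SVP. The transition state is early in all four members. How far have C2-C4 and S5-C9 come? Take the propyl member: C2-C4 has covered 29% of the way to its product bond order at the transition state of the propyl member, and S5-C9 has covered 28% of the way to its product bond order. With fluorine on the ring, C2-C4 has covered 30% of the way to its product bond order at the transition state of the 2-fluorophenyl member, and S5-C9 has covered 28% of the way to its product bond order. Turn to the phenyl member: C2-C4 has covered 29% of the way to its product bond order at the transition state of the phenyl member, and S5-C9 has covered 27% of the way to its product bond order. Then the 4-chlorophenyl member: C2-C4 has covered 29% of the way to its product bond order at the transition state of the 4-chlorophenyl member, and S5-C9 has covered 27% of the way to its product bond order.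

Finally, what charge does S5 carry at the transition state? The calculation arranges the members in rising order of the charge on S5 at the transition state: the propyl member, 0.00 e; the phenyl member, 0.04 e, and the 4-chlorophenyl member, 0.05 e, and the 2-fluorophenyl member, 0.06 e, about the same.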